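`O=C(C(F)(F)F)[c:6]1cc[c:9]([O:3][CH2:4][CH:7]=[CH2:1])[cH:5][cH:8]1`

Two bonds are at stake, C5-C1 and O3-C4, in the reaction as drawn: `O=C(C(F)(F)F)[c:6]1cc[c:9]([O:3][CH2:4][CH:7]=[CH2:1])[cH:5][cH:8]1>>O=C(C(F)(F)F)[C:6]1=[CH:8][C@@H:5]([CH2:1][CH:7]=[CH2:4])[C:9](=[O:3])C=C1`. C5-C1 forms and O3-C4 breaks. The allyl chain is held through C4 on the left and through C1 on the right, and its new anchor is the ring carbon C5.

The drawing asks for further changes around these two bonds. C9-O3 rises to a double bond, and C5-C9 drops to a single bond. C4-C7 rises to a double bond, and C7-C1 drops to a single bond. C5-C8 drops to a single bond, and C8-C6 rises to a double bond. The carbon ring as drawn keeps its six members, and the trifluoroacetyl group stays on C6.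

The step drawn here, read from left to right, is a Claisen-type [3,3]-sigmatropic rearrangement of an allyl vinyl or allyl aryl ether, sulfide or amine.

On which structures does the calculation rest? The saddle point and the minima on both sides were optimised at B3LYP-D3(BJ)/def2-SVP in gas phase. At that saddle point, six of the eight labelled atoms form a ring, a bond that changes lies outside it, and the shape is a boat. Every other level here is a single point on those structures.

How far does the barrier differ from level to level, and how high does it stand at each one? Unless the sentence names something else, read every energy as electronic energy at B3LYP-D3(BJ)/def2-SVP in the gas phase and every barrier as measured from the reactant at its lowest located minimum.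

Begin with a change of basis set alone. Going from B3LYP-D3(BJ)/def2-SVP to B3LYP-D3(BJ)/6-31G(d)//B3LYP-D3(BJ)/def2-SVP, in electronic energy in the gas phase, lowers the barrier, counted from the reactant at its lowest located minimum, by 1.6 kcal/mol. Now a change of functional on that basis set. Going from B3LYP-D3(BJ)/def2-SVP to M06-2X/6-31G(d)//B3LYP-D3(BJ)/def2-SVP, in electronic energy in the gas phase, raises the barrier, counted from the reactant at its lowest located minimum, by 9.2 kcal/mol. The next level keeps that functional and takes another basis set. Going from B3LYP-D3(BJ)/def2-SVP to M06-2X/def2-TZVP//B3LYP-D3(BJ)/def2-SVP, in electronic energy in the gas phase, raises the barrier, counted from the reactant at its lowest located minimum, by 8.6 kcal/mol. The remaining level returns to the basis set of the geometry and takes another functional. Going from B3LYP-D3(BJ)/def2-SVP to ωB97X-D/def2-SVP//B3LYP-D3(BJ)/def2-SVP, in electronic energy in the gas phase, raises the barrier, counted from the reactant at its lowest located minimum, by 8.6 kcal/mol.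

And the barriers themselves? Level after level on the same structures (the saddle point and the minima on both sides, from B3LYP-D3(BJ)/def2-SVP), the barrier in electronic energy above the reactant at its lowest located minimum in the gas phase reads 38.3 kcal/mol at B3LYP-D3(BJ)/def2-SVP, 36.7 kcal/mol at B3LYP-D3(BJ)/6-31G(d), 47.5 kcal/mol at M06-2X/6-31G(d), 46.9 kcal/mol at M06-2X/def2-TZVP and 46.9 kcal/mol at ωB97X-D/def2-SVP.

What separates the two ends of the step? Between them the calculation finds a reaction energy of 13.2 kcal/mol between the reactant and the product, each at its lowest located minimum, in electronic energy at B3LYP-D3(BJ)/def2-SVP in the gas phase. In the same order of levels, next comes a reaction energy of 12.6 kcal/mol between the reactant and the product, each at its lowest located minimum, in electronic energy at B3LYP-D3(BJ)/6-31G(d)//B3LYP-D3(BJ)/def2-SVP in the gas phase. Then stands a reaction energy of 14.7 kcal/mol between the reactant and the product, each at its lowest located minimum, in electronic energy at M06-2X/6-31G(d)//B3LYP-D3(BJ)/def2-SVP in the gas phase. After it comes a reaction energy of 14.8 kcal/mol between the reactant and the product, each at its lowest located minimum, in electronic energy at M06-2X/def2-TZVP//B3LYP-D3(BJ)/def2-SVP in the gas phase. The series ends with a reaction energy of 11.6 kcal/mol between the reactant and the product, each at its lowest located minimum, in electronic energy at ωB97X-D/def2-SVP//B3LYP-D3(BJ)/def2-SVP in the gas phase.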